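Question: for the ring closure `Oc1ccc(/[C:7](=[CH:8]/[CH:6]=[CH2:9])[CH:1]=[CH2:2])cc1>>Oc1ccc([C:7]2=[CH:1][CH2:2][CH2:9][CH:6]=[CH:8]2)cc1`, how high is the barrier, how long is the forming bond at the saddle point, and where along the path does the transition state lie?

The forecaster thought at once of a thermal ring closure in which the six carbons C2, C1, C7, C8, C6 and C9 carry one continuous pi system. The drawn structures show what has to happen. In `[CH2:9]=[CH:6]/[CH:8]=[C:7](\[CH:1]=[CH2:2])c1ccc(O)cc1` the two ends of that chain, C9 and C2, are both terminal methylene carbons. In `Oc1ccc([C:7]2=[CH:1][CH2:2][CH2:9][CH:6]=[CH:8]2)cc1` they are joined, so a six-membered ring closes. C9-C2 forms, and no bond breaks. C6-C8 rises to a double bond and C7-C1 rises to a double bond. C9-C6 drops to a single bond, C8-C7 drops to a single bond and C1-C2 drops to a single bond. The hydroxyphenyl group stands on C7, an inner carbon of the chain, and it stays there in the product.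

The forecaster reasoned that a pi bond would be traded for a sigma bond, and it expected heat to be released. It judged that this release should not be enough to shift the saddle point toward the reactant side. The forecaster pictured a cyclic, delocalised transition state that would lie about midway along the path, with the new bond still long. On the aryl group, the forecaster argued that a substituent on an inner carbon could not feed electron density directly into the forming bond, so that its effect on the barrier should be small. It thought that conjugation would stabilise reactant and transition state alike. The forecaster assumed that the triene would have to coil up from its extended lowest conformer until the two ends could meet, and it expected this to add to the enthalpy of activation counted from the lowest minimum.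

Now the calculation, beginning with geometry. The optimised saddle point has C9-C2 at 2.26 Å at the transition state, against C9-C2 at 1.53 Å at the product end of the path. Regarding that distance, the blind forecast of 2.15 Å for C9-C2 at the transition state came out 0.11 Å too short, which counts as a hit.

The next thing to ask is how the six changing bonds stand at that point. To fix the terms, the charges are IAO charges and the bond orders are of Wiberg's kind, in the IAO basis, at B3LYP-D3(BJ)/def2-SVP. The new bond shows a C9-C2 bond order of 0.42 at the transition state. Further round the ring stand a C6-C8 bond order of 1.45 and a C7-C1 bond order of 1.37. The remaining three bonds of the chain show a C9-C6 bond order of 1.47, a C8-C7 bond order of 1.37 and a C1-C2 bond order of 1.49. As a share of its way, C9-C2 has made 41% of its change in bond order. As to the course of the path, the path runs in one stage. The blind forecast that the transition state would be central holds: the transition state is central.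

The charges on the two joining carbons can be set side by side. C9 carries a charge of -0.28 e on C9 at the reactant end of the path and a charge of -0.28 e on C9 at the transition state. C2 carries a charge of -0.28 e on C2 at the reactant end of the path and a charge of -0.26 e on C2 at the transition state.

Energies come last. As the convention, what follows is enthalpy at ωB97M-V/def2-TZVP on geometries from B3LYP-D3(BJ)/def2-SVP in the gas phase wherever nothing else is named, with each barrier counted from the reactant at its lowest located minimum. Across the whole step the calculation finds a reaction energy of -19.5 kcal/mol in enthalpy between the separate, relaxed molecules of the two sides at ωB97M-V/def2-TZVP//B3LYP-D3(BJ)/def2-SVP in the gas phase. A surrounding medium was also tried: going from the gas phase to the SMD (solvation model based on density) continuum model of toluene at B3LYP-D3(BJ)/def2-SVP, in electronic energy, moves the barrier, counted from the reactant at its lowest located minimum, by 0.8 kcal/mol, which counts as about the same. Likewise, going from the gas phase to the SMD (solvation model based on density) continuum model of acetonitrile at B3LYP-D3(BJ)/def2-SVP, in electronic energy, moves the barrier, counted from the reactant at its lowest located minimum, by 0.9 kcal/mol, which counts as about the same. The climb itself comes out as a barrier of 28.4 kcal/mol in enthalpy above the reactant at its lowest located minimum at ωB97M-V/def2-TZVP//B3LYP-D3(BJ)/def2-SVP in the gas phase. For this height, the blind forecast of 29.0 kcal/mol for the barrier in enthalpy above the reactant at its lowest located minimum at ωB97M-V/def2-TZVP//B3LYP-D3(BJ)/def2-SVP in the gas phase came out 0.6 kcal/mol too high, which counts as a hit.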